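What happens at each reacting atom when the two molecules on the left of this step join into the one on the right, `Br[C:5](=[CH2:3])[CH:6]=[O:8].C1[CH:4]=[CH:7]1>>Br[C:5]1=[CH:6][O:8][C@H:7]2C[C@H:4]2[CH2:3]1`?

As drawn, from left to right, this step is a hetero-Diels-Alder reaction of a heterodiene with an alkene.

On the left stand an unsaturated aldehyde, `[CH2:3]=[C:5](Br)[CH:6]=[O:8]`, and cyclopropene, `[CH:7]1=[CH:4]C1`; on the right stands one bicyclic molecule, `Br[C:5]1=[CH:6][O:8][C@H:7]2C[C@H:4]2[CH2:3]1`. Bromine sits on C5, an inner carbon of the heterodiene, and C6, the other inner carbon, is the aldehyde carbon with O8 as its oxygen. C3 is the methylene end of the heterodiene, and O8 is its other end. C4 and C7 each carry one hydrogen and share a three-membered ring with a methylene group. On the product side two bonds are new: C3-C4 forms and O8-C7 forms. The three drawn double bonds are gone: C3-C5 drops to a single bond, C6-O8 drops to a single bond, and C4-C7 drops to a single bond. C5-C6 rises to a double bond. The new six-membered ring runs through C3, C4, C7, O8, C6 and C5, and it shares C4-C7 with the three-membered ring.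

Each reaction energy is the difference between the separate, relaxed molecules of the two sides: what the product side has, less what the reactant side has; in this class two molecules become one; the geometries, the harmonic frequencies and the energies all come from one level, B3LYP-D3(BJ)/def2-SVP in the gas phase. The correction of this step is +6.4 kcal/mol: its reaction energy is -58.2 kcal/mol in electronic energy and -51.8 kcal/mol with zero-point energy. Every vibration keeps some energy even at absolute zero, its zero-point energy; where two molecules join, part of their translation and rotation turns into new vibrations, which add to the product side's zero-point energy. Taking every class together, over 22,029 computed steps in which two molecules become one, none larger than 28 non-hydrogen atoms, +4.5 kcal/mol is the median correction, and from +3.4 kcal/mol to +5.6 kcal/mol lie four in five; where no class is known, add 4.5 kcal/mol to the electronic reaction energy and keep a margin of 1.1 kcal/mol. That count is mostly of cycloadditions, though, and a whole class of any kind can lie outside its margin. Among 174 counted steps of this class the median correction is +5.3 kcal/mol; +4.9 kcal/mol to +6.0 kcal/mol holds four in five; this step's own correction lies over that range. The reaction energy with zero-point energy of a further step of this class is estimated by its electronic reaction energy plus 5.3 kcal/mol, the margin being 0.7 kcal/mol, that range's farthest reach from its median; such a margin covers the correction alone and says nothing of how accurate either reaction energy is. This step by the coarser rule: -53.7 kcal/mol, against -51.8 kcal/mol from the calculation, a gap of 1.9 kcal/mol, outside that rule's margin of 1.1 kcal/mol. The class's rule on this step: -58.2 kcal/mol plus 5.3 kcal/mol gives -52.9 kcal/mol, 1.1 kcal/mol from the computed -51.8 kcal/mol, outside the class's margin of 0.7 kcal/mol; of the two the class's rule lands nearer.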